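What changes at the atoms when this azine meets propyne, and what margin goes with the barrier of the step?

Start with the groups at the reacting atoms in the drawing: `CC[c:2]1[n:5][n:8][cH:4][n:6][n:11]1.C[C:3]#[CH:7]>>CC[C@:2]12[N:5]=[N:8][C@H:4]([N:6]=[N:11]1)[C:3](C)=[CH:7]2`. As drawn, from left to right, this step is a Diels-Alder reaction of an azine with an alkyne.

The azine is a six-membered ring of two carbons and four nitrogens, running round as C2, N5, N8, C4, N6, N11. C2 bears an ethyl group and C4 bears a hydrogen. In the alkyne, C3 bears a methyl group and C7 bears a hydrogen. Two bonds form. C2-C7 joins the ethyl-bearing ring carbon to the hydrogen-bearing end of the alkyne, and C4-C3 joins the hydrogen-bearing ring carbon to the methyl-bearing end. In the ring of the azine, C2-N5, C2-N11, N6-C4 and N8-C4 each drop to a single bond, while N5-N8 and N11-N6 each rise to a double bond. C7-C3, a triple bond in the alkyne, is a double bond in the product. The product is bicyclic, with C2 and C4 as its bridgeheads.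

The structures are the gas-phase ones throughout, and a solvent model is laid on them in single-point calculations; each barrier stands above the separated molecules; the level is B3LYP-D3(BJ)/def2-SVP throughout, and the kind of energy is electronic. The barrier of this step is 13.6 kcal/mol in a conductor-like polarizable continuum model of acetonitrile, 15.5 kcal/mol in the SMD (solvation model based on density) continuum model of acetonitrile; that makes a shift of +1.9 kcal/mol. Taking the 57 counted steps of the class together, the same change of model shifts the barrier by +2.0 kcal/mol in the median, and by +1.4 kcal/mol to +2.5 kcal/mol in eight of ten; this step is one of the counted; it lies within that span. When a further step of the class is taken up, its barrier in the conductor-like model of acetonitrile plus 2.0 kcal/mol stands for the one in the SMD model of acetonitrile; the margin that goes with the estimate is 0.6 kcal/mol (so far does the span reach from its median); what the margin covers is the shift's spread among the counted steps, not a model's error. With this step's own numbers the rule reads 13.6 kcal/mol plus 2.0 kcal/mol, or 15.6 kcal/mol; computed in the SMD model of acetonitrile, the barrier is 15.5 kcal/mol; the two lie 0.1 kcal/mol apart, inside the margin; had nothing been added, 1.9 kcal/mol would lie between the two.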